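How do two hydrogens pass from an alcohol to this ketone, and how high is the climb?

Start with the groups around the reacting atoms in the reaction as drawn, `[CH3:4][OH:7].FC(F)(F)[C:8](c1ccccn1)=[O:1]>>[CH2:4]=[O:7].FC(F)(F)[C@H:8](c1ccccn1)[OH:1]`. In `[O:1]=[C:8](c1ccccn1)C(F)(F)F`, the carbonyl carbon C8 carries a trifluoromethyl group and a pyridine ring, joined through the ring carbon next to the ring nitrogen, and its oxygen is O1. In `[CH3:4][OH:7]`, the carbon C4 carries three hydrogens, one of them H4, and the oxygen O7 carries H7. The drawing tells us what must change. H4 moves from C4 to C8, and H7 moves from O7 to O1. So H4-C4 and O7-H7 break, while H4-C8 and H7-O1 form. C4-O7 rises to a double bond and C8-O1 drops to a single bond. The step drawn here, read from left to right, is an uncatalysed transfer of two hydrogens from an alcohol to a carbonyl group.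

What would one expect from these structures alone? The forecaster reasoned that the trifluoromethyl group and the pyridine ring would pull electron density from C8 and make it a willing hydride acceptor. It thought that a poor hydride donor with a strong carbon-hydrogen bond would still keep the barrier up, and it judged the height from that balance. The forecaster argued that contact between H7 and O1 in the complex would prime O7-H7, so O7-H7 should stretch before H7-O1 shortens. The forecaster thought that the cost of making formaldehyde would roughly offset the gain from reducing the ketone, so the transition state should sit near the middle of the path. It concluded that the proton would be largely across before the hydride committed, so the path should run in two stages through its one transition state.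

Now to the calculation. The level is B3LYP-D3(BJ)/def2-SVP in the gas phase and the energies are given in electronic energy, unless something else is named; a barrier is counted from the complex of the two partners. By bond order is meant the Wiberg bond order in the IAO basis, by charge the IAO charge.

For H4 and H7, at 24% of the stretch of the path in which the bonds change the electronic energy at B3LYP-D3(BJ)/def2-SVP in the gas phase is 13.9 kcal/mol above the complex of the two partners, with H4-C8 at 1.73 Å (bond order 0.10), H7-O1 at 1.53 Å (0.14), H4-C4 at 1.12 Å (0.83), O7-H7 at 0.98 Å (0.73).

Where does the transition state lie? The transition state lies at 51% of the stretch of the path in which the bonds change. The blind forecast that the transition state would be central holds: judged by how far the bond changes have come at the transition state, 51% on average (under 40% early, over 60% late), the transition state is central; the per cent of the stretch says where it lies on the way, which is another measure.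

How high is it? The transition state carries a 33.0 kcal/mol barrier in electronic energy above the complex of the two partners at ωB97M-V/def2-TZVP//B3LYP-D3(BJ)/def2-SVP in the gas phase. Beside it stands a 27.1 kcal/mol barrier in electronic energy above the complex of the two partners at B3LYP-D3(BJ)/def2-SVP in the gas phase. The blind forecast of 31.0 kcal/mol for the barrier in electronic energy above the complex of the two partners at B3LYP-D3(BJ)/def2-SVP in the gas phase came out 3.9 kcal/mol too high.

Do the bonds change together or one after the other? H4-C8, H7-O1, H4-C4 and O7-H7 are about equally far along at the transition state. The blind forecast that the path would run in two stages does not hold: along the path the bonds change in one stage. On the sequence of O7-H7 and H7-O1, the forecast that O7-H7 would change before H7-O1 along the path stays open: the calculation does not settle it.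

Back at H4 and H7, at 76% of the stretch of the path in which the bonds change the electronic energy at B3LYP-D3(BJ)/def2-SVP in the gas phase is 16.6 kcal/mol above the complex of the two partners, with H4-C8 at 1.12 Å (bond order 0.78), H7-O1 at 0.99 Å (0.72), H4-C4 at 1.65 Å (0.12), O7-H7 at 1.53 Å (0.15). The point at 76% of that stretch is not the path's end: its energy stands 18.7 kcal/mol above the minimum at the product end of the path. The calculation gives a -2.1 kcal/mol reaction energy in electronic energy between the minima at the two ends of the path at B3LYP-D3(BJ)/def2-SVP in the gas phase.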